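Let us put the whole step on the board: `CC1=C2C[C@H]([C:6](C(=O)O[C@@H]3O[C@H](CO)[C@@H](O)[C@H](O)[C@H]3O)=[CH2:4])CC[C@H](C)[C@@H]2CC1=O.C[CH:3]C>>CC1=C2C[C@H]([C:6](C(=O)O[C@@H]3O[C@H](CO)[C@@H](O)[C@H](O)[C@H]3O)[CH2:4][CH:3](C)C)CC[C@H](C)[C@@H]2CC1=O`. We begin with what sits around the reacting atoms. C6 carries an ester group, joined through its carbonyl carbon, and the ester oxygen leads on to a ring that bears hydroxyl groups. The third neighbour of C6, besides C4, is a ring carbon of the fused ring system. C4 is a bare methylene end with two hydrogens. C3, the radical carbon of the isopropyl radical, carries two methyl groups and one hydrogen. The fused rings also hold a ketone and a second carbon-carbon double bond, and the drawn changes touch neither of them.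

What happens here is an addition of a carbon radical at the methylene end of an alkene that bears a carbonyl group.

Now we list what changes between the two sides. One bond forms, C4-C3, and C4-C6 drops to a single bond. In the product, C6 is the radical carbon.

Two questions about geometry come next. How far apart are C4 and C3 at the saddle? And what length does C4-C6 have there? The calculation gives C4-C3 measuring 2.37 Å at the transition state, beside C4-C6 at 1.35 Å at the saddle. For comparison, the two sides of the step give a C4-C6 separation of 1.33 Å at the path's start and C4-C6 measuring 1.49 Å at the path's end. The new bond comes out with C4-C3 at 1.55 Å at the product end of the path.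

How high is the climb, and where does the step finish? For the energies, the zero is the two partners' complex, with gas-phase electronic energy. The neural network potential OrbMol v2 produced energies and geometries. The climb to the transition state is a barrier of 3.1 kcal/mol. The step closes with a -29.0 kcal/mol reaction energy, between the two end minima. The barrier starts from one conformer and arrangement of the partners, and a lower one may exist. The potential aims to copy ωB97M-V in def2-TZVPD.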